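Problem as set: take `[H]/N=[N:5]/[C:1](N)(N)[CH2:3][CH2:8]O>>N[C:1](N)=[CH2:3].[H]/N=[N:5]\[CH2:8]O`. How high is the barrier, and how long are C8-N5, C3-C8 and C1-N5 at the transition state? The convention for the answer: what follows is electronic energy at B3LYP-D3/TZVP in the gas phase wherever nothing else is named, with each barrier counted from the reactant as the data set optimised it on its own. The energies are the RGD1 data set's own, at B3LYP-D3/TZVP; the set assigned the saddle point to this reaction with a trained classifier and reports no path followed from it at a DFT level; bond orders and charges are ours, at B3LYP-D3(BJ)/def2-SVP on the data set's geometries.

Solution, beginning with the drawn structures. The reactant `[H]/N=[N:5]/[C:1](N)(N)[CH2:3][CH2:8]O` is an open chain. C1 carries two amino groups, the diazenyl nitrogen N5 and the methylene C3. C3 is bonded to C8, and C8 bears the hydroxyl group. The products are `[CH2:3]=[C:1](N)N` and `[H]/N=[N:5]\[CH2:8]O`. Comparing the two sides gives the bookkeeping: C8-N5 forms, C3-C8 breaks, C1-N5 breaks, and C1-C3 rises to a double bond. The four reacting atoms C1, C3, C8 and N5 make a ring of four atoms at the transition state. In effect the hydroxymethyl carbon is handed from C3 to N5, and what remains of the chain is the diaminoethene.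

What kind of transition state, and at what cost? The forecaster reasoned that a four-centre arrangement has poor orbital overlap and should be intrinsically costly. It reasoned that the two amino groups would support a partial positive charge on C1 as N5 departs, and that this should make the step cheaper. The forecaster thought that the lone pair on N5 could engage C8 and so avoid the worst of the overlap penalty. It also expected the primary carbon C8 to be easy to reach. Against this, the forecaster judged that breaking a carbon-carbon bond in the same step would remain hard, and that the diazenyl fragment should be a poor leaving group. Weighing these, it expected the breaking carbon-carbon bond and the new carbon-nitrogen bond to be stretched to the same length in the four-membered ring.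

Now the geometry. The calculation gives 2.02 Å for C8-N5 and 2.39 Å for C3-C8 and 1.61 Å for C1-N5 at the transition state. On the new bond: the forecast of 2.10 Å for C8-N5 was 0.08 Å too long, which counts as a hit. On the carbon-carbon bond: the forecast of 2.10 Å for C3-C8 was 0.29 Å too short.

Lengths alone do not say how much bonding is left, so I note the bond orders too; the charges are IAO charges and the bond orders are of Wiberg's kind, in the IAO basis, at B3LYP-D3(BJ)/def2-SVP on the data set's geometries. The calculation gives a bond order of 0.44 for C8-N5 at the transition state and a bond order of 0.35 for C3-C8. For the remaining pair it gives a bond order of 0.74 for C1-N5 and a bond order of 1.07 for C1-C3. As shares of the change: C3-C8 stands at 65% of its change in bond order, and C1-N5 stands at 21% of its change in bond order. For the new bond, C8-N5 stands at 44% of its change in bond order. Overall, the saddle point is central, with a synchronicity of 0.74 at the transition state.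

Does charge build up on the carbons of the future double bond? The calculation gives C1 with a charge of 0.33 e at the transition state and C3 with a charge of -0.43 e.

Finally the energies. For the forward step the calculation gives an 82.5 kcal/mol barrier in electronic energy at B3LYP-D3/TZVP in the gas phase (above the reactant as the data set optimised it on its own). On the height: the blind forecast of 45.0 kcal/mol for the barrier in electronic energy at B3LYP-D3/TZVP in the gas phase (above the reactant as the data set optimised it on its own) was 37.5 kcal/mol too low. Between the two sides the calculation gives a reaction energy of 19.4 kcal/mol in electronic energy at B3LYP-D3/TZVP in the gas phase (between the molecules of the two sides, each as the data set optimised it on its own). For the back reaction it gives a 63.1 kcal/mol reverse barrier in electronic energy at B3LYP-D3/TZVP in the gas phase (above the separate products, each as the data set optimised it on its own).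

Answer: a barrier of 82.5 kcal/mol in electronic energy at B3LYP-D3/TZVP in the gas phase (above the reactant as the data set optimised it on its own); C8-N5 at 2.02 Å and C3-C8 at 2.39 Å and C1-N5 at 1.61 Å at the transition state.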